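`C/[C:3](CC#N)=[S+:2]\[O-:8].FC(F)(F)[C:9]#[C:4]C(F)(F)F`

On C3 of the left-hand molecule sit a methyl group and a cyanomethyl group, S2 joins C3 to O8, and each of the alkyne carbons C4 and C9 carries a trifluoromethyl group: `C/[C:3](CC#N)=[S+:2]\[O-:8].FC(F)(F)[C:9]#[C:4]C(F)(F)F>>C[C@@:3]1(CC#N)[S:2][O:8][C:4](C(F)(F)F)=[C:9]1C(F)(F)F`.

The step drawn here, read from left to right, is a 1,3-dipolar cycloaddition of a sulfine (a thiocarbonyl oxide) to an alkyne.

What has to happen? Two bonds form, C3-C9 and O8-C4, and the atoms C3, S2, O8, C4 and C9 close a ring of five. C3-S2 drops to a single bond, and C9-C4 goes from a triple to a double bond.

What should that cost? The forecaster argued that the sulfine carbon would be a soft nucleophilic end. It reasoned that the two trifluoromethyl groups would make the alkyne an excellent electron acceptor. Charge transfer from dipole to alkyne should then ease the passage. Against this, the approach of C9 to the substituted C3 should cost something, and the alkyne would have to bend at both ends. The forecaster concluded that the barrier would stay below that of an unactivated alkyne without being trivial.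

And what should the step release? The forecaster reasoned that trading two pi bonds for two sigma bonds would make the step strongly downhill. A weak sulfur-oxygen single bond in the new ring should trim that gain, and the forecaster mistakenly held that the lost charge separation of the sulfine should trim it as well, though losing charge separation in itself normally makes a step more downhill.

How high is the step, then? Barriers are counted from the separated molecules; unless something else is named they are given in electronic energy, in the gas phase, at ωB97M-V/def2-TZVP//B3LYP-D3(BJ)/def2-SVP. The calculation arrives at a barrier of 16.9 kcal/mol in electronic energy above the separated molecules at ωB97M-V/def2-TZVP//B3LYP-D3(BJ)/def2-SVP in the gas phase. The blind forecast of 14.0 kcal/mol for the barrier in electronic energy above the separated molecules at ωB97M-V/def2-TZVP//B3LYP-D3(BJ)/def2-SVP in the gas phase came out 2.9 kcal/mol too low.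

Is that the one possible count? The same saddle point also carries a barrier of 22.4 kcal/mol in electronic energy above the complex of the two partners at ωB97M-V/def2-TZVP//B3LYP-D3(BJ)/def2-SVP in the gas phase.

How far apart do the two zeros lie at the geometry's own level? Counted from the complex of the two partners the barrier in electronic energy at B3LYP-D3(BJ)/def2-SVP in the gas phase is 9.2 kcal/mol higher than counted from the separated molecules. The depth of the complex is no sharp number here: in a double-zeta basis close partners borrow each other's basis functions, and that lowers both the complex and the transition state by a few kcal/mol against the separated molecules.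

What do other levels make of the same geometries? With the saddle point and the minima on both sides kept as optimised at B3LYP-D3(BJ)/def2-SVP, the barrier in electronic energy above the separated molecules in the gas phase comes to 6.8 kcal/mol at B3LYP-D3(BJ)/def2-SVP, 9.1 kcal/mol at M06-2X/6-31G(d), 21.3 kcal/mol at ωB97X-D/def2-TZVP and 16.9 kcal/mol at ωB97M-V/def2-TZVP. Seen from the geometry's own level, going from B3LYP-D3(BJ)/def2-SVP to M06-2X/6-31G(d)//B3LYP-D3(BJ)/def2-SVP, in electronic energy in the gas phase, raises the barrier, counted from the separated molecules, by 2.2 kcal/mol. Likewise, going from B3LYP-D3(BJ)/def2-SVP to ωB97X-D/def2-TZVP//B3LYP-D3(BJ)/def2-SVP, in electronic energy in the gas phase, raises the barrier, counted from the separated molecules, by 14.5 kcal/mol.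

Where does the step lead? The path closes with a -49.8 kcal/mol reaction energy in electronic energy between the minima at the two ends of the path at ωB97M-V/def2-TZVP//B3LYP-D3(BJ)/def2-SVP in the gas phase. The starting level reports a -57.6 kcal/mol reaction energy in electronic energy between the minima at the two ends of the path at B3LYP-D3(BJ)/def2-SVP in the gas phase. The separated molecules show a -55.6 kcal/mol reaction energy in electronic energy between the separate, relaxed molecules of the two sides at ωB97M-V/def2-TZVP//B3LYP-D3(BJ)/def2-SVP in the gas phase. The blind forecast of -45.0 kcal/mol for the reaction energy in electronic energy between the separate, relaxed molecules of the two sides at ωB97M-V/def2-TZVP//B3LYP-D3(BJ)/def2-SVP in the gas phase came out 10.6 kcal/mol too high.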